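Start with the two molecules as drawn. The diene `FC(F)(F)[C:1]([CH:6]=[CH2:4])=[CH2:2]` carries a trifluoromethyl group on C1, one of its two inner carbons; the other inner carbon, C6, bears only hydrogen, and both ends, C2 and C4, are plain methylene ends. The alkene `NC(=O)[CH:8]=[CH2:9]` has a primary amide group on C8, while C9 is an unsubstituted methylene end. The product `NC(=O)[C@H:8]1[CH2:4][CH:6]=[C:1](C(F)(F)F)[CH2:2][CH2:9]1` is a cyclohexene. To get there, C4-C8 forms and C2-C9 forms. C4-C6, C1-C2 and C8-C9 each drop to a single bond, and C6-C1 rises to a double bond. The amide carbon C8 is joined to C4, the diene end remote from the trifluoromethyl group, so the two substituents stand across the new ring from each other.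

At the saddle point the reacting atoms form a ring of six atoms, with the diene s-cis and the approach exo. That structure, and the minima on both sides of it, were optimised at B3LYP-D3(BJ)/def2-SVP; every other level named below is a single-point energy on those structures.

What a synthetic chemist wants to know is plain enough. How high is the barrier? And how does the number depend on the level named beside it?

A convention is needed before any energy: unless something else is named, an energy here is an electronic energy at B3LYP-D3(BJ)/def2-SVP in the gas phase, and a barrier is counted from the separated molecules.

The shifts come before the barriers. On the dispersion term, at B3LYP-D3(BJ)/def2-SVP, in electronic energy, the D3(BJ) dispersion term lowers the barrier, counted from the separated molecules, by 8.8 kcal/mol. Next, going from B3LYP-D3(BJ)/def2-SVP to M06-2X/6-31G(d)//B3LYP-D3(BJ)/def2-SVP, in electronic energy in the gas phase, raises the barrier, counted from the separated molecules, by 2.6 kcal/mol. Then, going from B3LYP-D3(BJ)/def2-SVP to PBE0-D3(BJ)/def2-SVP//B3LYP-D3(BJ)/def2-SVP, in electronic energy in the gas phase, lowers the barrier, counted from the separated molecules, by 1.9 kcal/mol. Finally, going from B3LYP-D3(BJ)/def2-SVP to ωB97X-D/6-311+G(d,p)//B3LYP-D3(BJ)/def2-SVP, in electronic energy in the gas phase, raises the barrier, counted from the separated molecules, by 5.9 kcal/mol.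

Now the barriers themselves. The geometry's own level has a barrier in electronic energy above the separated molecules at B3LYP-D3(BJ)/def2-SVP in the gas phase that comes to 8.0 kcal/mol. With the dispersion term left out, the calculation finds a barrier in electronic energy above the separated molecules at B3LYP/def2-SVP//B3LYP-D3(BJ)/def2-SVP in the gas phase that comes to 16.8 kcal/mol. The next single point yields a barrier in electronic energy above the separated molecules at M06-2X/6-31G(d)//B3LYP-D3(BJ)/def2-SVP in the gas phase that comes to 10.6 kcal/mol. After it comes a barrier in electronic energy above the separated molecules at PBE0-D3(BJ)/def2-SVP//B3LYP-D3(BJ)/def2-SVP in the gas phase that comes to 6.1 kcal/mol. The remaining level has a barrier in electronic energy above the separated molecules at ωB97X-D/6-311+G(d,p)//B3LYP-D3(BJ)/def2-SVP in the gas phase that comes to 13.8 kcal/mol.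

What does closing the ring return? The energy change of the step is a reaction energy in electronic energy between the separate, relaxed molecules of the two sides at B3LYP-D3(BJ)/def2-SVP in the gas phase that comes to -50.5 kcal/mol. The dispersion-free single point has a reaction energy in electronic energy between the separate, relaxed molecules of the two sides at B3LYP/def2-SVP//B3LYP-D3(BJ)/def2-SVP in the gas phase that comes to -43.7 kcal/mol. Then there is a reaction energy in electronic energy between the separate, relaxed molecules of the two sides at M06-2X/6-31G(d)//B3LYP-D3(BJ)/def2-SVP in the gas phase that comes to -55.0 kcal/mol. Next stands a reaction energy in electronic energy between the separate, relaxed molecules of the two sides at PBE0-D3(BJ)/def2-SVP//B3LYP-D3(BJ)/def2-SVP in the gas phase that comes to -61.0 kcal/mol. The series closes with a reaction energy in electronic energy between the separate, relaxed molecules of the two sides at ωB97X-D/6-311+G(d,p)//B3LYP-D3(BJ)/def2-SVP in the gas phase that comes to -52.7 kcal/mol.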